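Notes to self on `Cl/[CH:1]=[CH:4]/[CH2:9][O:6][CH:8]=[CH2:2]>>Cl[C@@H:1]([CH2:2][CH:8]=[O:6])[CH:4]=[CH2:9]`. Start with what sits where in `Cl/[CH:1]=[CH:4]/[CH2:9][O:6][CH:8]=[CH2:2]`. C1 is an alkene carbon that carries the chlorine and is double-bonded to C4. C4 is joined to the methylene C9, and C9 hangs on the ether oxygen O6. On the other side of O6 there is a vinyl group: C8 bonded to the oxygen, C2 as the free methylene end. Count round: C1, C4, C9, O6, C8, C2. That makes six atoms, and the transition state ties them into a ring of six in the boat shape.

Now the bonds. C2-C1 forms. O6-C9 breaks. C8-O6 rises to a double bond, which gives the aldehyde of `[CH2:9]=[CH:4][C@@H:1](Cl)[CH2:2][CH:8]=[O:6]`. C9-C4 rises to a double bond, the new terminal alkene. C2-C8 drops to a single bond, and C4-C1 drops to a single bond. C1 ends up with four different neighbours, chlorine among them, so it is a stereocentre in the product.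

What would one guess from the drawing alone? The forecaster reasoned that a shift of this kind around a six-membered ring should pass through a single transition state with no intermediate. It thought that the ether bond is the weaker of the two and that the growing carbonyl character at O6 should help it loosen. The forecaster argued that the chlorine on C1 would hold back bond making at that end, so it expected the breaking bond to go ahead of the forming one. The forecaster judged that the aldehyde should lie well below the ether in energy, so it expected an early transition state. For the height, the forecaster reasoned from the chair path of the parent ether and expected the boat shape and the chlorine each to add something on top.

Two conventions to pin down. For the energies, the level is B3LYP-D3(BJ)/def2-SVP in the gas phase and the energies are given in electronic energy, unless something else is named; a barrier is counted from the minimum at the reactant end of the path. For the bonds, by bond order is meant the Wiberg bond order in the IAO basis.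

Now walk along the path, watching the two sigma bonds. How do C2-C1 and O6-C9 stand at the start of the stretch? 4% into the stretch of the path in which the bonds change, the electronic energy at B3LYP-D3(BJ)/def2-SVP in the gas phase stands at 17.0 kcal/mol above the minimum at the reactant end of the path; C2-C1 is 2.70 Å long (bond order 0.04), O6-C9 is 1.53 Å long (0.84).

Next thing to find is the top. The calculation places it like this: the transition state lies at 42% of the stretch of the path in which the bonds change. The climb to it comes out as a 31.7 kcal/mol barrier in electronic energy above the minimum at the reactant end of the path at B3LYP-D3(BJ)/def2-SVP in the gas phase. A single point on the same geometry gives a 38.1 kcal/mol barrier in electronic energy above the minimum at the reactant end of the path at ωB97M-V/def2-TZVP//B3LYP-D3(BJ)/def2-SVP in the gas phase. On the height, the blind forecast of 32.0 kcal/mol for the barrier in electronic energy above the minimum at the reactant end of the path at B3LYP-D3(BJ)/def2-SVP in the gas phase came out 0.3 kcal/mol too high, which counts as a hit. On where the top sits, the blind forecast that the transition state would be early does not hold: judged by how far the bond changes have come, the transition state is central.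

Past the top, look again at the same two bonds on the product side. 75% into the stretch of the path in which the bonds change, the electronic energy at B3LYP-D3(BJ)/def2-SVP in the gas phase stands at 19.3 kcal/mol above the minimum at the reactant end of the path; C2-C1 is 2.00 Å long (bond order 0.72), O6-C9 is 2.31 Å long (0.08).

Which of the two bonds moves when? The calculation says that O6-C9 is half changed at 34% of the stretch of the path in which the bonds change, and that C2-C1 is half changed at 57% of that stretch. On the sequence: the blind forecast that O6-C9 would change before C2-C1 along the path holds: along the path O6-C9 changes before C2-C1. On the form of the path as a whole: the forecast that the path would run in one stage holds: along the path the bonds change in one stage.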